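`COC(=O)[N-:6]/[N+:9](C)=[N:4]/C.COC(=O)[CH:5]=[CH2:1]>>COC(=O)[N:6]1[N:9](C)[N:4](C)[CH2:1][C@@H:5]1C(=O)OC`

`COC(=O)[N-:6]/[N+:9](C)=[N:4]/C.C[CH:5]=[CH2:1]>>COC(=O)[N:6]1[N:9](C)[N:4](C)[CH2:1][C@@H:5]1C`

Taken from left to right as drawn, the one reaction is a 1,3-dipolar cycloaddition of an azimine to an alkene and so is the other.

The methoxycarbonyl member and the methyl member start from one and the same azimine, a chain of three nitrogen atoms: N6, N9 and N4. N6 carries a methoxycarbonyl group and the formal negative charge, N9 carries a methyl group and the formal positive charge, and N4 carries a methyl group and is doubly bonded to N9. The other molecule on each left-hand side is an alkene, with a terminal methylene carbon, C1, doubly bonded to C5. On each right-hand side stands one molecule, built on a saturated five-membered ring of three nitrogen atoms and two carbon atoms.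

In both members two bonds form, N4-C1 and N6-C5, and these close the ring. The double bond N4-N9 drops to a single bond, and C1-C5 does the same. The formal charges on N6 and N9 are gone from the right-hand side, and no pair of atoms joined on the left-hand side comes apart.

The one group that is changed stands on C5: a methoxycarbonyl group in the methoxycarbonyl member, a methyl group in the methyl member. C5 is itself an atom whose bonds change, so the group stands on such an atom on both sides: on the left-hand side at one end of the double bond C1-C5, on the right-hand side at the ring carbon joined to N6 and C1.

One definition serves both members: right-hand side less left-hand side, taken between the separate, relaxed molecules of the two sides; which member has the lower, that is the more negative, reaction energy is said only for differences above 1.0 kcal/mol; structures are not part of the comparison: reactants and products are the gas-phase ones in both media; neither the kind of energy nor the level changes: each number is an electronic reaction energy at B3LYP-D3(BJ)/def2-SVP.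

In the gas phase the reaction energy of the methoxycarbonyl member is -46.7 kcal/mol and that of the methyl member -40.7 kcal/mol; the difference comes to 6.0 kcal/mol, and the lower value belongs to the methoxycarbonyl member.

In a conductor-like polarizable continuum model of toluene, -43.3 kcal/mol is computed as the reaction energy of the methoxycarbonyl member, -37.8 kcal/mol as that of the methyl member: the methoxycarbonyl member is lower in reaction energy by 5.5 kcal/mol.

Run the methyl member's reaction forwards and the methoxycarbonyl member's backwards, on paper: the energy of that exchange is the methyl member's reaction energy less the methoxycarbonyl member's.

Between the gas phase and the conductor-like model of toluene the shifts in reaction energy are +3.4 kcal/mol for the methoxycarbonyl member, +2.9 kcal/mol for the methyl member; the difference reads +6.0 kcal/mol in the gas phase and +5.5 kcal/mol in the conductor-like model of toluene and so changes by 0.5 kcal/mol.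

For this class the count runs over 289 pairs, which draw on 214 reactions: one reaction energy shifts by 3.3 kcal/mol and a pair's difference by 0.5 kcal/mol (median sizes); in eight pairs out of ten the difference changes by 0.9 kcal/mol at most; a lower member is named in the gas phase in 224 pairs; in the conductor-like model of toluene that member stays lower in 207, gives way in none, and the call is too close in 17; that count includes this pair.

In the case of one more pair from this class, take the difference as it stands in the gas phase and use that value in the conductor-like model of toluene: eight pairs out of ten stay within 0.9 kcal/mol; the lower member stays the lower in 207 of 224 pairs that can be ranked; the 0.5 kcal/mol of a difference compares with 3.3 kcal/mol for a reaction energy on its own: at least double; what is measured is the change of medium, not the error of the continuum model.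

This pair: a change of 0.5 kcal/mol in the difference, within the 0.9 kcal/mol that covers eight pairs in ten; the methoxycarbonyl member stays the lower member, in the gas phase and in the conductor-like model of toluene.

How often such an estimate holds was counted on some computed cases of the class; for further cases it may hold less often.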